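`CS[C:2](=[S:9])[O:8][C:6](C)(C)[CH:5](C)C`

Two methyl groups sit on each of the neighbouring carbons C5 and C6 in the step `CS[C:2](=[S:9])[O:8][C:6](C)(C)[CH:5](C)C>>CS[C:2]([SH:9])=[O:8].C[C:6](C)=[C:5](C)C`. As drawn, from left to right, this step is a Chugaev elimination. The left side is a single molecule, `CS[C:2](=[S:9])[O:8][C:6](C)(C)[CH:5](C)C`. Its carbon C2 bears three groups: a methylthio group, the thiocarbonyl sulfur S9 by a double bond, and O8, which links C2 to C6. C5 is bonded to C6 and carries one hydrogen, H5, the sole hydrogen on either of these two carbons. The right side holds two molecules. One is `CS[C:2](=[O:8])[SH:9]`, in which a methylthio group, O8 and S9 sit on the carbonyl carbon C2, and S9 carries the former H5. The other is `C[C:6](C)=[C:5](C)C`, an alkene with four methyl groups on its two doubly bonded carbons, C5 and C6. No atom on either side bears a formal charge. New on the product side is H5-S9; gone are H5-C5 and C6-O8. H5 passes from C5 to S9, and O8 leaves C6. C5-C6 rises to a double bond. O8-C2 rises to a double bond, and C2-S9 drops to a single bond. The energies are electronic, in the gas phase; only the level of the energy changes: the geometries are those of B3LYP-D3(BJ)/def2-SVP; each reaction energy is taken between the separate, relaxed molecules of the two sides. At B3LYP-D3(BJ)/def2-SVP this step's reaction energy is 13.1 kcal/mol; at ωB97M-V/def2-TZVP it is 12.3 kcal/mol: the reaction energy shifts by -0.8 kcal/mol. Within the class, over 148 counted steps, the shift has its median at -2.2 kcal/mol; -3.2 kcal/mol to -0.7 kcal/mol holds eight of ten; among those counted, this step lies inside that span. On a further step of the class, its reaction energy at B3LYP-D3(BJ)/def2-SVP less 2.2 kcal/mol stands for the one at ωB97M-V/def2-TZVP, give or take 1.5 kcal/mol, that span's farthest reach from its median; that margin is on the change of level alone. This step by the rule: 13.1 kcal/mol less 2.2 kcal/mol comes to 10.9 kcal/mol; the value computed at ωB97M-V/def2-TZVP is 12.3 kcal/mol, 1.4 kcal/mol away, inside the margin.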